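The bonds we have to make and break belong to this step: `COc1cn(C)[c:1]([N:4]=[N+:3]=[N-:2])[n:6]1>>COc1cn(C)[c:1]2[n:4][n:3][n:2][n:6]12`. Let us read it off the board. N2 is the terminal nitrogen of the azide group on C1, and N6 is the ring nitrogen next to C1. N6-N2 is the one bond that forms, and no bond breaks as drawn. C1-N4 gains double-bond character. The atoms C1, N4, N3, N2 and N6 then make up a new five-membered ring, which shares two atoms, C1 and N6, with the ring we started from. The methoxy group and the methyl group stand on the same atoms on both sides.

The step drawn here, read from left to right, is an azide-tetrazole ring closure.

We want three things from the calculation. How high is the saddle point between these two structures? How far apart in energy do the two sides lie? And how far do those two numbers differ from one level to another? One set of geometries serves for all of this: the saddle point and the minima on both sides are optimised at B3LYP-D3(BJ)/def2-SVP, and each other level is a single point on those geometries. The level is B3LYP-D3(BJ)/def2-SVP in the gas phase and the energies are given in electronic energy, unless something else is named; a barrier is counted from the reactant at its lowest located minimum.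

We begin with the geometry's own level. The step has to pass a barrier of 27.6 kcal/mol in electronic energy above the reactant at its lowest located minimum at B3LYP-D3(BJ)/def2-SVP in the gas phase. Across the step as a whole, the calculation finds a 15.4 kcal/mol reaction energy in electronic energy between the separate, relaxed molecules of the two sides at B3LYP-D3(BJ)/def2-SVP in the gas phase.

Now we stay on those structures and change the level. Two of the levels share a functional and differ in basis set, and we take them as a pair. We start with M06-2X/6-31G(d). The saddle point now sits at a barrier of 26.9 kcal/mol in electronic energy above the reactant at its lowest located minimum at M06-2X/6-31G(d)//B3LYP-D3(BJ)/def2-SVP in the gas phase. The two sides come to a 9.6 kcal/mol reaction energy in electronic energy between the separate, relaxed molecules of the two sides at M06-2X/6-31G(d)//B3LYP-D3(BJ)/def2-SVP in the gas phase. Set against B3LYP-D3(BJ)/def2-SVP, M06-2X/6-31G(d)//B3LYP-D3(BJ)/def2-SVP moves the barrier, counted from the reactant at its lowest located minimum, by 0.7 kcal/mol, which counts as about the same, both in electronic energy in the gas phase.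

The partner in the pair is M06-2X/6-311+G(d,p). On those geometries it yields a barrier of 28.6 kcal/mol in electronic energy above the reactant at its lowest located minimum at M06-2X/6-311+G(d,p)//B3LYP-D3(BJ)/def2-SVP in the gas phase. Between the two sides it has a 12.0 kcal/mol reaction energy in electronic energy between the separate, relaxed molecules of the two sides at M06-2X/6-311+G(d,p)//B3LYP-D3(BJ)/def2-SVP in the gas phase. Set against B3LYP-D3(BJ)/def2-SVP, M06-2X/6-311+G(d,p)//B3LYP-D3(BJ)/def2-SVP moves the barrier, counted from the reactant at its lowest located minimum, by 1.0 kcal/mol, which counts as about the same, both in electronic energy in the gas phase.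

Now another functional, on another basis set: PBE0-D3(BJ)/def2-TZVP. Here the step costs a barrier of 26.2 kcal/mol in electronic energy above the reactant at its lowest located minimum at PBE0-D3(BJ)/def2-TZVP//B3LYP-D3(BJ)/def2-SVP in the gas phase. Its count for the two sides is a 10.2 kcal/mol reaction energy in electronic energy between the separate, relaxed molecules of the two sides at PBE0-D3(BJ)/def2-TZVP//B3LYP-D3(BJ)/def2-SVP in the gas phase. Set against B3LYP-D3(BJ)/def2-SVP, PBE0-D3(BJ)/def2-TZVP//B3LYP-D3(BJ)/def2-SVP lowers the barrier, counted from the reactant at its lowest located minimum, by 1.4 kcal/mol, both in electronic energy in the gas phase.

The remaining level on our board is ωB97M-V/def2-TZVP. On the same geometries it returns a barrier of 25.4 kcal/mol in electronic energy above the reactant at its lowest located minimum at ωB97M-V/def2-TZVP//B3LYP-D3(BJ)/def2-SVP in the gas phase. For the two sides we read a 9.4 kcal/mol reaction energy in electronic energy between the separate, relaxed molecules of the two sides at ωB97M-V/def2-TZVP//B3LYP-D3(BJ)/def2-SVP in the gas phase. Set against B3LYP-D3(BJ)/def2-SVP, ωB97M-V/def2-TZVP//B3LYP-D3(BJ)/def2-SVP lowers the barrier, counted from the reactant at its lowest located minimum, by 2.2 kcal/mol, both in electronic energy in the gas phase.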